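The chain of three nitrogen atoms in `C/[N:7]=[N+:9](\C)[N-:3]C(=O)C(F)(F)F` has a substituent on each atom. N7 bears a methyl group and is drawn double-bonded to N9, N9 bears a second methyl group and the formal positive charge, and N3 bears the formal negative charge and a trifluoroacetyl group, whose carbonyl carbon sits directly on N3. In the alkyne `CS[C:5]#[C:2]C`, the triple bond joins C5, which bears a methylthio group, to C2, which bears a methyl group. The product is drawn as `CS[C:5]1=[C:2](C)[N:3](C(=O)C(F)(F)F)[N:9](C)[N:7]1C`, a ring of five atoms made up of C5, C2, N3, N9 and N7. Two bonds form, N7-C5 and N3-C2. N7-N9 drops to a single bond, and C5-C2, triple on the left, is drawn double on the right. The step drawn here, read from left to right, is a 1,3-dipolar cycloaddition of an azimine to an alkyne.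

How high is the barrier of this step? Does its height stay put when the same geometries are taken to other levels of theory? What happens to it when a continuum medium replaces the gas phase? And where does the path end?

For the energies that now enter, the level is ωB97M-V/def2-TZVP//B3LYP-D3(BJ)/def2-SVP in the gas phase and the energies are given in electronic energy, unless something else is named; a barrier is counted from the separated molecules. The saddle point of this step carries a 13.1 kcal/mol barrier in electronic energy above the separated molecules at ωB97M-V/def2-TZVP//B3LYP-D3(BJ)/def2-SVP in the gas phase. The same structures can then be passed through other levels. Keeping the structures of the saddle point and of the minima on both sides as B3LYP-D3(BJ)/def2-SVP gave them, the barrier in electronic energy above the separated molecules in the gas phase is 5.1 kcal/mol at B3LYP-D3(BJ)/def2-SVP, 12.5 kcal/mol at B3LYP-D3(BJ)/def2-TZVP, 4.8 kcal/mol at PBE0-D3(BJ)/def2-SVP, 16.7 kcal/mol at ωB97X-D/def2-TZVP and 13.1 kcal/mol at ωB97M-V/def2-TZVP. Each of these entries can be set against the level that supplied the geometries. For the same functional on the other basis set, in electronic energy in the gas phase, the change from B3LYP-D3(BJ)/def2-SVP to B3LYP-D3(BJ)/def2-TZVP//B3LYP-D3(BJ)/def2-SVP raises the barrier, counted from the separated molecules, by 7.4 kcal/mol. With a change of functional alone, in electronic energy in the gas phase, the change from B3LYP-D3(BJ)/def2-SVP to PBE0-D3(BJ)/def2-SVP//B3LYP-D3(BJ)/def2-SVP moves the barrier, counted from the separated molecules, by 0.4 kcal/mol, which counts as about the same. With functional and basis set both changed, in electronic energy in the gas phase, the change from B3LYP-D3(BJ)/def2-SVP to ωB97X-D/def2-TZVP//B3LYP-D3(BJ)/def2-SVP raises the barrier, counted from the separated molecules, by 11.5 kcal/mol.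

The medium comes next, in four continuum treatments of two solvents. For acetonitrile, in the first treatment, going from the gas phase to a conductor-like polarizable continuum model of acetonitrile at B3LYP-D3(BJ)/def2-SVP, in electronic energy, raises the barrier, counted from the separated molecules, by 7.8 kcal/mol. In the second treatment of the same solvent, going from the gas phase to the SMD (solvation model based on density) continuum model of acetonitrile at B3LYP-D3(BJ)/def2-SVP, in electronic energy, raises the barrier, counted from the separated molecules, by 7.2 kcal/mol. Toluene is treated in the same two ways. With the first, going from the gas phase to a conductor-like polarizable continuum model of toluene at B3LYP-D3(BJ)/def2-SVP, in electronic energy, raises the barrier, counted from the separated molecules, by 4.3 kcal/mol. With the second, going from the gas phase to the SMD (solvation model based on density) continuum model of toluene at B3LYP-D3(BJ)/def2-SVP, in electronic energy, raises the barrier, counted from the separated molecules, by 2.6 kcal/mol.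

What remains is the ring itself, at the far end of the path. The step has a reaction energy in electronic energy between the minima at the two ends of the path at B3LYP-D3(BJ)/def2-SVP in the gas phase that comes to -46.2 kcal/mol. The path shows a reaction energy in electronic energy between the minima at the two ends of the path at ωB97M-V/def2-TZVP//B3LYP-D3(BJ)/def2-SVP in the gas phase that comes to -47.0 kcal/mol.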